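How does this azide get onto the alkene, and how high is the climb on the way?

Let us start at the reactant end of the path, where every bond still stands as drawn: `COC(=O)C[N:2]=[N+:9]=[N-:7].O=C(C(F)(F)F)[CH:3]=[CH2:5]>>COC(=O)C[N:2]1[N:9]=[N:7][C@@H:3](C(=O)C(F)(F)F)[CH2:5]1`. Take the left-hand molecule, `COC(=O)C[N:2]=[N+:9]=[N-:7]`, atom by atom. Its nitrogen chain runs N2, N9, N7, and N2 carries the methylene group that leads to the ester group. N9 bears the formal positive charge and N7 the formal negative charge. In the right-hand molecule, `[CH2:5]=[CH:3]C(=O)C(F)(F)F`, C5 is the methylene end of the double bond, and C3 is the carbon that carries the carbonyl group with its trifluoromethyl group.

Now read across to the right of the arrow. N2 is joined to C5 and N7 is joined to C3, so two new bonds form, N2-C5 and N7-C3. These two links close a ring of five atoms: N2, N9, N7, C3 and C5. In the drawn product, C5-C3 drops to a single bond, and N2-N9 drops to a single bond as well.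

As drawn, from left to right, this step is a 1,3-dipolar cycloaddition of an azide to an alkene.

Two conventions come next, for everything along the path. What follows is electronic energy at B3LYP-D3(BJ)/def2-SVP in the gas phase, with each barrier counted from the complex of the two partners, wherever nothing else is named. By bond order is meant the Wiberg bond order in the IAO basis, by charge the IAO charge.

With those in hand, follow the reacting atoms from the reactant end toward the product end. Where does the transition state lie? The transition state comes at 43% of the stretch of the path in which the bonds change. How do the pairs N2 and C5, N7 and C3 stand at that point? The point at 43% of the stretch of the path in which the bonds change has an electronic energy at B3LYP-D3(BJ)/def2-SVP in the gas phase of 12.9 kcal/mol above the complex of the two partners, with 1.96 Å for N2-C5 (bond order 0.45), 2.37 Å for N7-C3 (0.25). The reacting atoms form a ring of five atoms at the transition state, and the arrangement there is s-cis: the carbonyl group on C3 has its oxygen on the same side of its bond to C3 as the double bond C5-C3.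

How high is that saddle point? In the calculation, the climb is a barrier that comes to 12.9 kcal/mol in electronic energy above the complex of the two partners at B3LYP-D3(BJ)/def2-SVP in the gas phase, beside a barrier that comes to 16.0 kcal/mol in electronic energy above the complex of the two partners at ωB97M-V/def2-TZVP//B3LYP-D3(BJ)/def2-SVP in the gas phase.

How far have the forming bonds come there, taken as a pair? The two forming bonds have made 36% of their change in bond order at the transition state, on average: by that measure (under 40% early, over 60% late) it is early; where it lies on the way, in per cent of the stretch, is another measure. The path runs in one stage.

Now look at N2-C5 and N7-C3 once more: the point at 97% of the stretch of the path in which the bonds change has an electronic energy at B3LYP-D3(BJ)/def2-SVP in the gas phase of 12.5 kcal/mol below the complex of the two partners, with 1.49 Å for N2-C5 (bond order 0.94), 1.66 Å for N7-C3 (0.85).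

From the point at 97% of that stretch the energy has 6.1 kcal/mol yet to fall to the minimum at the product end of the path. The whole step comes with a reaction energy of -18.6 kcal/mol in electronic energy between the minima at the two ends of the path at B3LYP-D3(BJ)/def2-SVP in the gas phase.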